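`CC[C:7](/[CH:4]=[CH:5]\C)=[O:9].C1[CH:6]=[CH:8]1`

Look first at what sits on the reacting atoms. C5 carries a methyl group and a hydrogen, and a double bond joins it to C4. C4 links on to C7, the carbonyl carbon, which carries an ethyl group and its oxygen, O9. In the other molecule, C6 and C8 share a double bond inside a three-membered ring, and one methylene group closes that ring. Here is the step as drawn: `CC[C:7](/[CH:4]=[CH:5]\C)=[O:9].C1[CH:6]=[CH:8]1>>CC[C:7]1=[CH:4][C@H:5](C)[C@H:6]2C[C@H:8]2[O:9]1`. As drawn, from left to right, this step is a hetero-Diels-Alder reaction of a heterodiene with an alkene.

What must happen? Two bonds form, C5-C6 and O9-C8. You can also read off the drawing that C4-C7 rises to a double bond. C5-C4 drops to a single bond, C7-O9 drops to a single bond, and C6-C8 drops to a single bond. The drawn product has a six-membered ring holding the oxygen, fused to the three-membered ring.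

What should you expect from the structures alone? The forecaster reasoned that the double bond in the three-membered ring would be eager to react. It expected that eagerness to lower the barrier, and it expected the methyl and ethyl groups to keep the barrier from being negligible. The forecaster judged that the driving force would be moderate, so a central transition state was expected. The forecaster argued that C5 and C6 would pair readily as two carbons, and that the oxygen-carbon bond would be the weaker one. It expected C5-C6 to run ahead of O9-C8. It expected a single concerted event, with no distinct second stage.

Now follow the path. What follows is electronic energy at B3LYP-D3(BJ)/def2-SVP in the gas phase, with each barrier counted from the complex of the two partners, wherever nothing else is named. The bond orders are of Wiberg's kind, in the IAO basis and the charges are IAO charges. Look at C5-C6 and O9-C8: the point at 25% of the stretch of the path in which the bonds change has an electronic energy at B3LYP-D3(BJ)/def2-SVP in the gas phase of 13.4 kcal/mol above the complex of the two partners, with 2.33 Å for C5-C6 (bond order 0.19), 2.38 Å for O9-C8 (0.12).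

Where does the transition state lie? The transition state lies at 38% of the stretch of the path in which the bonds change. On its place along the path, the blind forecast that the transition state would be central does not hold: judged by how far the bond changes have come at the transition state, 29% on average (under 40% early, over 60% late), the transition state is early; the per cent of the stretch says where it lies on the way, which is another measure.

How high is that saddle point? The calculation gives a barrier that comes to 19.5 kcal/mol above the complex of the two partners, in electronic energy at ωB97M-V/def2-TZVP//B3LYP-D3(BJ)/def2-SVP in the gas phase, and beside it stands a barrier that comes to 15.3 kcal/mol above the complex of the two partners, in electronic energy at B3LYP-D3(BJ)/def2-SVP in the gas phase. The blind forecast of 20.0 kcal/mol for the barrier in electronic energy above the complex of the two partners at B3LYP-D3(BJ)/def2-SVP in the gas phase turned out 4.7 kcal/mol too high.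

Now the sequence of the two new bonds: the blind forecast that C5-C6 would change before O9-C8 along the path has the numbers leaning for it: the bond orders put C5-C6 ahead, though not by enough on every measure for a firm call. The forecast that the path would run in one stage holds: the path has a single stage.

Return to C5-C6 and O9-C8 once more: the point at 99% of the stretch of the path in which the bonds change has an electronic energy at B3LYP-D3(BJ)/def2-SVP in the gas phase of 33.4 kcal/mol below the complex of the two partners, with 1.55 Å for C5-C6 (bond order 0.96), 1.55 Å for O9-C8 (0.88). At 99% of that stretch the path is not yet at its end: the energy there lies 14.4 kcal/mol above the minimum at the product end of the path. The calculation finds a reaction energy of -47.8 kcal/mol between the minima at the two ends of the path, in electronic energy at B3LYP-D3(BJ)/def2-SVP in the gas phase.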